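A: Start from the groups in `COC(OC)[C@@H:8]1[C:5](=O)[CH:4]=[C:7]1Cl>>COC(OC)/[CH:8]=[C:7](\Cl)[CH:4]=[C:5]=O`. C8 carries a hydrogen and the dimethoxymethyl group, C7 carries the chlorine, C4 carries a hydrogen, and C5 is the carbonyl carbon.

B: How are those four carbons joined?

A: They make up the ring: C8 is bonded to C5 and C7, C4 is bonded to C5 and C7, and the double bond of the ring lies between C4 and C7. The carbonyl carbon thus has the carbon with the dimethoxymethyl group on one side and the hydrogen-bearing alkene carbon on the other.

B: And the right-hand side?

A: An open chain, with no ring left. Reading along it, C8 is doubly bonded to C7, C7 is singly bonded to C4, C4 is doubly bonded to C5, and C5 is doubly bonded to oxygen. That puts a ketene at one end of the chain and the dimethoxymethyl group at the other.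

B: Which ring bond has to go, then?

A: C5 and C8 share no bond on the right, so C5-C8 breaks. No new bond forms between atoms that were apart.

B: And the double bond of the ring?

A: As drawn it shifts: C4-C7 drops to a single bond, while C7-C8 and C5-C4 each rise to a double bond, all in the same step.

B: Does anything change at the substituents?

A: The chlorine stays on C7, the dimethoxymethyl group stays on C8, and both methoxy groups stay intact. C8 is a stereocentre as drawn in the reactant. In the product it is a doubly bonded carbon, so that stereocentre is gone.

B: How high is the climb to that ketene?

A: Each number in a solvent rests on single points at the gas-phase geometries, in electronic energy at B3LYP-D3(BJ)/def2-SVP, and is set against the gas phase; the barrier is counted from the minimum at the reactant end of the path; up to 0.5 kcal/mol counts as about the same. The calculation gives this ring opening a barrier of 23.8 kcal/mol in the gas phase.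

B: Acetonitrile raises the barrier by 1.2 kcal/mol in the conductor-like model and raises it by 1.6 kcal/mol in SMD.

A: Toluene raises the barrier by 0.6 kcal/mol in the conductor-like model and raises it by 1.1 kcal/mol in SMD.

B: In the conductor-like model the barrier comes out 0.6 kcal/mol higher in acetonitrile than in toluene.

A: Charges are IAO charges. The labelled atoms are C4, C5, C7 and C8, the carbons of the ring as drawn, and at them C5-C8 breaks, C5-C4 rises to a double bond, C7-C8 rises to a double bond and C4-C7 drops to a single bond.

B: Signs aside, the labelled atoms bear 0.21 e more charge at the transition state than at the reactant end of the path.

A: In every 100 steps computed alike whose labelled atoms bear over 0.10 e more charge, signs aside, at the transition state, acetonitrile in the conductor-like model lowers the barrier in 64, raises it in 15 and leaves it about the same in 21: this step belongs to the 15 with the higher barrier; in SMD acetonitrile raises this step's barrier.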